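The forecaster's first thought on seeing `FC(F)(F)[C:2]([C@H:9](c1ccccc1)[CH2:6][CH:1]=[CH2:7])=[CH2:5]>>FC(F)(F)/[C:2](=[CH:9]/c1ccccc1)[CH2:5][CH2:7][CH:1]=[CH2:6]` would be a count: a chain of six carbons with a double bond at each end. I read that chain off the drawing myself. C7 is double-bonded to C1, C1 joins C6, C6 joins C9, C9 joins C2, and C2 is double-bonded to C5. The phenyl group sits on C9. The trifluoromethyl group sits on C2. C7-C5 forms and C6-C9 breaks. C1-C6 rises to a double bond, and C9-C2 rises to a double bond. C7-C1 drops to a single bond, and C2-C5 drops to a single bond.

As drawn, from left to right, this step is a Cope rearrangement.

Now the reasoning from the structures alone. The forecaster reasoned that the phenyl group would conjugate with C9 as C6-C9 stretched. The forecaster reasoned that this bond could then be stretched more cheaply than in the unsubstituted parent. It thought that both partial bonds would be long and that the barrier would lie below the parent's. The forecaster judged the trifluoromethyl group to act mainly by induction. It expected only a slight tightening at the forming end. The forecaster reasoned that the new C9-C2 double bond would be conjugated with the phenyl ring and that this would favour the product. A favoured product should move the transition state somewhat toward the reactant, yet the cyclic six-centre geometry should keep it close to symmetric. The forecaster concluded that the transition state would be central. It expected C7-C5 to be slightly longer than C6-C9 at that point.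

I turn to the calculation now, one item at a time. What kind of path is this? The path runs in one stage. The reacting atoms form a ring of six atoms at the transition state, and that ring is a chair. The saddle point has a single imaginary frequency of 477i cm-1. I want to know which motions make up that mode. Of the stretching of the two forming and breaking bonds in the imaginary mode, C7-C5 makes up 50%. Of the stretching of the two forming and breaking bonds in the imaginary mode, C6-C9 makes up 50%.

Next I take the bond that breaks. The path starts with C6-C9 at 1.56 Å at the reactant end of the path. The saddle point has C6-C9 at 2.09 Å at the transition state. The forecast of 2.15 Å for C6-C9 was 0.06 Å too long, which counts as a hit.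

Then I take the bond that forms. The saddle point has C7-C5 at 2.12 Å. The forecast of 2.25 Å for C7-C5 was 0.13 Å too long, which counts as a hit. The path ends with C7-C5 at 1.55 Å at the product end of the path. I set the two stretched bonds side by side. C7-C5 at the transition state, 2.12 Å, and C6-C9, 2.09 Å, are about the same.

Lengths are settled, so I move to electrons. Charges are IAO charges and bond orders are Wiberg bond orders in the IAO basis, at B3LYP-D3(BJ)/def2-SVP. I pair the charges atom by atom. At the phenyl-bearing carbon I read -0.11 e on C9 at the reactant end of the path and -0.11 e on C9 at the transition state. At one end of the new bond I read -0.29 e on C7 at the reactant end of the path and -0.26 e on C7 at the transition state. At the other end I read -0.26 e on C5 at the reactant end of the path and -0.25 e on C5 at the transition state.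

Now I walk along the chain. One pair of bonds shows a C1-C6 bond order of 1.41 and a C9-C2 bond order of 1.33. The other pair shows a C7-C1 bond order of 1.47 and a C2-C5 bond order of 1.44. The two bonds that carry the shift show a C7-C5 bond order of 0.43 and a C6-C9 bond order of 0.47.

How far along is the step at the saddle point? C7-C5 stands at 44% of its change in bond order. C6-C9 stands at 51% of its change in bond order. The two forming and breaking bonds have made 48% of their change in bond order on average. The step has a synchronicity of 0.92 at the transition state. The blind forecast that the transition state would be central holds: the transition state is central.

That leaves the energies. The level is ωB97M-V/def2-TZVP//B3LYP-D3(BJ)/def2-SVP in the gas phase and the energies are given in electronic energy, unless something else is named; a barrier is counted from the reactant at its lowest located minimum. I begin with the balance between the two sides, which is a reaction energy of -2.6 kcal/mol in electronic energy between the separate, relaxed molecules of the two sides at ωB97M-V/def2-TZVP//B3LYP-D3(BJ)/def2-SVP in the gas phase.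

I check the medium next. Going from the gas phase to the SMD (solvation model based on density) continuum model of toluene at B3LYP-D3(BJ)/def2-SVP, in electronic energy, moves the barrier, counted from the reactant at its lowest located minimum, by 0.5 kcal/mol, which counts as about the same. Going from the gas phase to the SMD (solvation model based on density) continuum model of acetonitrile at B3LYP-D3(BJ)/def2-SVP, in electronic energy, moves the barrier, counted from the reactant at its lowest located minimum, by 0.3 kcal/mol, which counts as about the same.

Now the height of the climb itself. With the saddle point and the minima on both sides kept as optimised at B3LYP-D3(BJ)/def2-SVP, the barrier in electronic energy above the reactant at its lowest located minimum in the gas phase comes to 29.2 kcal/mol at B3LYP-D3(BJ)/def2-SVP, 30.9 kcal/mol at B3LYP/6-31G(d), 33.4 kcal/mol at M06-2X/6-311+G(d,p), 36.2 kcal/mol at ωB97X-D/def2-SVP and 36.3 kcal/mol at ωB97M-V/def2-TZVP. The blind forecast of 28.0 kcal/mol for the barrier in electronic energy above the reactant at its lowest located minimum at ωB97M-V/def2-TZVP//B3LYP-D3(BJ)/def2-SVP in the gas phase was 8.3 kcal/mol too low.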